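Which bonds have to be made and broken in `CC(=O)[N-:3][N+:8](C)=[CH2:6].CC(=O)[C:2](C)=[CH2:9]>>CC(=O)[N:3]1[N:8](C)[CH2:6][CH2:9][C@:2]1(C)C(C)=O`, and how high is the barrier of this step?

As drawn, from left to right, this step is a 1,3-dipolar cycloaddition of an azomethine imine to an alkene.

Two bonds have to be made, C6-C9 and N3-C2, and none has to be broken outright: C6-N8 drops to a single bond, and C9-C2 drops to a single bond. The dipole is a neutral molecule with separated formal charges: N3 carries the negative charge and N8 the positive one. N3 bears an acetyl group. N8 bears a methyl group and stands double-bonded to C6, a methylene end. The alkene is a ketone as well: C2 bears a methyl group and an acetyl group, and its double-bond partner C9 is the other methylene end. C6-C9 joins the two methylene ends, and N3-C2 joins the negatively charged nitrogen to the carbon that bears both substituents. The product has a new five-membered ring of N3, N8, C6, C9 and C2, with no formal charge on either nitrogen; C2 is now a stereocentre bearing N3, C9, the methyl group and the acetyl group. The saddle point of this step is exo, with the carbonyl group on C2 turned s-cis to the reacting C9-C2 double bond.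

Measured from the separated molecules, the two barriers share one level, B3LYP-D3(BJ)/def2-SVP, which also gave geometries and harmonic frequencies; each gas counts as ideal, 1 atm, 298.15 K; in this class two molecules meet at the saddle point. A Gibbs free energy of activation adds to the electronic barrier the changes in zero-point energy, thermal enthalpy and, times minus the temperature, entropy. The correction of +15.1 kcal/mol carries this step's electronic barrier, 3.2 kcal/mol, to the barrier in free energy, 18.3 kcal/mol. Taken alone the entropy term amounts to +14.3 kcal/mol; joining two freely moving molecules into one unit at the saddle point trades translation and rotation for vibration. Four in five of 339 counted steps of the class show a correction from +14.2 kcal/mol to +16.0 kcal/mol, median +15.1 kcal/mol; this step's correction lies inside that range. Adding 15.1 kcal/mol to the electronic barrier of each of these steps gave the one in free energy to within 0.9 kcal/mol in at least four cases in five: the margin to keep. Here: 3.2 kcal/mol plus 15.1 kcal/mol makes 18.3 kcal/mol, against 18.3 kcal/mol computed: 0.0 kcal/mol apart, inside the margin. For steps of this kind the more reliable ωB97M-V/def2-TZVP puts the electronic barrier about 6 kcal/mol higher than B3LYP-D3(BJ)/def2-SVP does, which would make it about 9 kcal/mol for this step.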